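In `COC(=O)[C:5]1=[CH:10][C@@H:4]2[C:8](=O)[O:7][C@H:1]1[C:11](C)=[C:2]2SC>>COC(=O)[c:5]1[cH:10][cH:4][c:2](SC)[c:11](C)[cH:1]1.O=[C:8]=[O:7]`, the reacting carbon C1 carries the bridge oxygen O7 and stands next to C5, which bears the ester group, and C11, which bears a methyl group. The reacting carbon C4 carries the carbonyl carbon C8 and stands next to C10, which bears a hydrogen, and C2, which bears the methylthio group. C5-C10 and C2-C11 are drawn as double bonds. The reactant holds a six-membered carbocycle spanned by a lactone bridge of two atoms. Two bonds break, C4-C8 and C1-O7. The bridge leaves as carbon dioxide, and the carbocycle becomes a benzene ring. The step drawn here, read from left to right, is a retro-Diels-Alder loss of carbon dioxide from the bicyclic adduct of a 2-pyrone and an alkyne.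

The forecaster reasoned that the ring of the reactant already held two double bonds. It expected the ring to gain benzene stabilisation on the product side. It concluded that these two features should ease the climb. The forecaster expected the ester group on C5 and the methylthio group on C2 to delocalise developing electron density. These groups should lower the barrier slightly. The forecaster expected a negative reaction energy in electronic energy alone, since the new benzene ring and the two carbon-oxygen double bonds of carbon dioxide should more than repay the two single bonds lost.

Barriers are counted from the reactant at its lowest located minimum; unless something else is named they are given in electronic energy, in the gas phase, at ωB97M-V/def2-TZVP//B3LYP-D3(BJ)/def2-SVP. The calculation finds a barrier in electronic energy above the reactant at its lowest located minimum at ωB97M-V/def2-TZVP//B3LYP-D3(BJ)/def2-SVP in the gas phase that comes to 18.7 kcal/mol. The blind forecast of 25.0 kcal/mol for the barrier in electronic energy above the reactant at its lowest located minimum at ωB97M-V/def2-TZVP//B3LYP-D3(BJ)/def2-SVP in the gas phase was 6.3 kcal/mol too high.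

Zero-point energy is the vibrational energy that a molecule retains even in its lowest state. With that term included, the saddle point stands at a barrier in electronic energy with zero-point energy above the reactant at its lowest located minimum at ωB97M-V/def2-TZVP//B3LYP-D3(BJ)/def2-SVP in the gas phase that comes to 17.2 kcal/mol. Going from electronic energy to electronic energy with zero-point energy at B3LYP-D3(BJ)/def2-SVP in the gas phase lowers the barrier, counted from the reactant at its lowest located minimum, by 1.5 kcal/mol. Enthalpy comes next, with a barrier in enthalpy above the reactant at its lowest located minimum at ωB97M-V/def2-TZVP//B3LYP-D3(BJ)/def2-SVP in the gas phase that comes to 17.2 kcal/mol. Free energy brings a barrier in free energy (harmonic, 1 atm) above the reactant at its lowest located minimum at ωB97M-V/def2-TZVP//B3LYP-D3(BJ)/def2-SVP in the gas phase that comes to 17.2 kcal/mol. The treatment of the low modes is the next setting, and it yields a barrier in free energy (low modes after Grimme, 1 atm) above the reactant at its lowest located minimum at ωB97M-V/def2-TZVP//B3LYP-D3(BJ)/def2-SVP in the gas phase that comes to 17.2 kcal/mol. The standard state is the last setting, with a barrier in free energy (harmonic, 1 M) above the reactant at its lowest located minimum at ωB97M-V/def2-TZVP//B3LYP-D3(BJ)/def2-SVP in the gas phase that comes to 17.2 kcal/mol and a barrier in free energy (low modes after Grimme, 1 M) above the reactant at its lowest located minimum at ωB97M-V/def2-TZVP//B3LYP-D3(BJ)/def2-SVP in the gas phase that comes to 17.2 kcal/mol.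

The count also has a starting point that can move. Another minimum serves as zero in a barrier in electronic energy above the minimum at the reactant end of the path at ωB97M-V/def2-TZVP//B3LYP-D3(BJ)/def2-SVP in the gas phase that comes to 18.2 kcal/mol.

What remains is where the step leads. The path ends with a reaction energy of -46.9 kcal/mol in electronic energy between the minima at the two ends of the path at ωB97M-V/def2-TZVP//B3LYP-D3(BJ)/def2-SVP in the gas phase. The same path carries a reaction energy of -52.6 kcal/mol in electronic energy between the minima at the two ends of the path at B3LYP-D3(BJ)/def2-SVP in the gas phase. The step also has a reaction energy of -41.9 kcal/mol in electronic energy between the separate, relaxed molecules of the two sides at ωB97M-V/def2-TZVP//B3LYP-D3(BJ)/def2-SVP in the gas phase. The blind forecast of -45.0 kcal/mol for the reaction energy in electronic energy between the separate, relaxed molecules of the two sides at ωB97M-V/def2-TZVP//B3LYP-D3(BJ)/def2-SVP in the gas phase was 3.1 kcal/mol too low.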